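In `CC(=O)OC[C:7](/[CH:1]=[CH:5]/COC[CH:9]=[CH2:8])=[CH2:2]>>CC(=O)OC[C:7]1=[CH:1][C@H:5]2COC[C@H:9]2[CH2:8][CH2:2]1` two new bonds have to be made, C5-C9 and C2-C8, while C5-C1, C7-C2 and C9-C8 each drop to a single bond. As drawn, from left to right, this step is an intramolecular Diels-Alder reaction. C1-C7, a single bond in the reactant, rises to a double bond. Every pair of atoms joined in the reactant stays joined in the product, and all the changes lie among the six carbons C1, C2, C5, C7, C8 and C9.

The reactant is one open chain that carries both reacting parts. One part is the diene, the four carbons C2, C7, C1 and C5 in a row. C2 is a methylene end with two hydrogens. C7 bears no hydrogen: besides C2 and C1 it is joined to a methylene group, and that methylene carries the acetate ester through its oxygen. C1 bears one hydrogen. C5 bears one hydrogen and the start of a tether. The tether runs from C5 through a methylene group, an ether oxygen and a second methylene group to C9. That makes three atoms between C5 and C9. C9 bears one hydrogen and the other end of the tether. C8 is again a methylene end with two hydrogens, and C9-C8 is the alkene of the second reacting part.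

Each new bond can now be placed on the chain. C2-C8 joins the two methylene ends, and C5-C9 joins the two carbons that bear the tether.

The product is bicyclic. One ring has six members, all of them carbon, and the other has five members, one of them the ether oxygen. The two rings share the bond C5-C9. C2 and C8 end up as neighbouring methylene groups in the carbon ring. The acetate side chain stays on C7, and C1-C7 is the double bond of that ring, with one hydrogen on C1. C5 and C9 are drawn as stereocentres in the product, each with one hydrogen.

Counted from the minimum at the reactant end of the path, the energies are electronic, at B3LYP-D3(BJ)/def2-SVP in the gas phase; how far a bond has come is measured by the share made of its change in Wiberg bond order from end to end of the path. 14.7 kcal/mol is the barrier, -40.7 kcal/mol the reaction energy. At the saddle point C5-C9 measures 2.32 Å (bond order 0.29) and C2-C8 measures 2.21 Å (bond order 0.38). On the mean the two forming bonds have come 33% of their way at the saddle point; the 166 steps of its class computed alike show a median of 35%, eight of ten between 33% and 38%: this step lies at the lower edge of that span, within a point of its end. These steps split at their median reaction energy, -36.3 kcal/mol: the more downhill half has its saddle points at a median of 34%, the other half at 37%: in this class the bonds have come less far at the saddle points of the more downhill steps; this step is of the more downhill half. Three classes computed alike, in the order of their median reaction energies, each with that median and with the median of how far the bonds have come at its saddle points: this step's own class, 166 steps: -36.3 kcal/mol, 35%; 43 steps of the kind a retro-Diels-Alder loss of an alkene from a bicyclooctadiene to an arene: -10.3 kcal/mol, 50%; 128 steps of the kind a loss of dihydrogen from a five-membered ring (a 1,4-elimination across the ring): +10.1 kcal/mol, 47%. Within 3 points of the median of this step's class: there lie eight of ten or more of its steps, and so much a next step of the class has to allow for; less far the more downhill that next step is.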